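Which bonds have to be made and broken in `O=[N+]([O-])c1cccc(/[N:2]=[CH:3]/[O:7][c:5]2ccccc2)c1>>O=[N+]([O-])c1cccc([N:2]([CH:3]=[O:7])[c:5]2ccccc2)c1`? The step drawn here, read from left to right, is a Chapman rearrangement. C5-N2 forms and C5-O7 breaks.

What is the reactant? It is an imidate of formic acid, with three neighbours on C3: a hydrogen, N2 through a double bond, and O7 through a single bond. O7 links C3 to C5, the ring carbon of an unsubstituted phenyl group. N2 bears, beside C3, a second benzene ring, and that ring carries a nitro group meta to N2.

What happens at C5? C5 passes from O7 to N2. The four atoms C5, O7, C3 and N2 make up an open chain in the reactant, and the new bond joins the two ends of that chain. C5 has two ring neighbours, each bearing a hydrogen, and O7 is its only substituent; the nitro group stands on the other ring.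

What happens at C3? O7-C3 rises to a double bond and C3-N2 drops to a single bond.

What is the product? It is a formamide: C3 is the carbonyl carbon, with O7 as its oxygen, and N2 is an amide nitrogen with three single bonds, to C3, to C5 and to the nitrophenyl ring. O7 has no bond to any ring carbon.

Each barrier stands above the reactant at its lowest located minimum; the structures are the gas-phase ones throughout, and a solvent model is laid on them in single-point calculations; the barriers told here are electronic energies, all at B3LYP-D3(BJ)/def2-SVP. For this step a barrier of 45.1 kcal/mol in the gas phase stands beside one of 44.4 kcal/mol in a conductor-like polarizable continuum model of toluene: the change of medium shifts the barrier by -0.7 kcal/mol. In the class as counted, 151 steps, the shift of the barrier has -1.1 kcal/mol as its median and -1.9 kcal/mol to -0.6 kcal/mol as the span of eight in ten; this step is one of the counted; it lies within that span. If a further step of this class is in question, to get the barrier in the conductor-like model of toluene, take 1.1 kcal/mol off the one in the gas phase; the margin on that is 0.8 kcal/mol, the farthest that the span runs from its median; the margin takes up the spread of the shift: how near a continuum model comes to a real solvent is another matter; at 0.8 kcal/mol the margin is over half of the median's 1.1 kcal/mol: the rule says which way the barrier shifts rather than how far. For the step at hand, 45.1 kcal/mol less 1.1 kcal/mol gives 44.0 kcal/mol, and the calculation in the conductor-like model of toluene has 44.4 kcal/mol, and that leaves 0.4 kcal/mol, inside the margin; without the 1.1 kcal/mol of the rule the gap is 0.7 kcal/mol.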